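`[OH:8][CH3:9].C/[CH:3]=[N:6]/N`

The bonds to make, H9-C3 and H8-N6, and the bonds to break, C9-H9 and O8-H8, have their non-hydrogen atoms labelled in the reaction as drawn: `[OH:8][CH3:9].C/[CH:3]=[N:6]/N>>[O:8]=[CH2:9].C[CH2:3][NH:6]N`. In this step, as in every member of its class, a carbon-hydrogen bond forms, a hydrogen-nitrogen bond forms, a carbon-hydrogen bond breaks, a hydrogen-oxygen bond breaks, a carbon-oxygen single bond becomes a double bond and a carbon-nitrogen double bond becomes a single bond; the members are steps that start from two molecules, all from a public data set and recomputed here. In the steps of one class the same bonds change and the same ones share an atom; the members have at most 8 non-hydrogen atoms. The left-hand molecule is methanol, whose oxygen O8 carries H8 and whose carbon C9 carries H9 and two further hydrogens. Its partner is the hydrazone of acetaldehyde, drawn with the E arrangement about the double bond between C3 and N6. C3 bears a methyl group and one hydrogen, and N6 bears an amino group. Both transferred hydrogens come from methanol: H9 goes to the carbon end of the hydrazone double bond and H8 to its nitrogen end. C9-O8 rises to a double bond and C3-N6 drops to a single bond. At the saddle point the reacting atoms form a ring of six atoms: C9, H9, C3, N6, H8 and O8. The products are formaldehyde, with a new double bond between C9 and O8, and ethylhydrazine, in which C3 now bears two hydrogens and N6 now bears the former H8. Gas phase, electronic energies, barriers from the separated molecules; the geometries come from B3LYP-D3(BJ)/def2-SVP. At B3LYP/def2-SVP this step's barrier is 29.6 kcal/mol, at B3LYP-D3(BJ)/def2-SVP 24.6 kcal/mol: a move by -5.0 kcal/mol. Among the 31 steps of its class computed alike the median move is -4.7 kcal/mol; between -5.7 kcal/mol and -3.8 kcal/mol lie eight of ten: this step lies inside that span. Add the class's median to a barrier at B3LYP/def2-SVP: in eight of ten or more of these steps the sum lay within 1.0 kcal/mol of the barrier at B3LYP-D3(BJ)/def2-SVP; on a next step of the class allow for as much. This step's own barriers, 29.6 kcal/mol at B3LYP/def2-SVP and 24.6 kcal/mol at B3LYP-D3(BJ)/def2-SVP, differ by 5.0 kcal/mol; the sum with the median, 24.9 kcal/mol, is 0.3 kcal/mol off, within the allowance. This step belongs to the 31 steps counted.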